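`N#C[C:2]1=[C:5](C#N)[C@@:6]2(c3ccoc3)[CH:1]=[CH:3][C@@H:11]1[CH2:7][CH2:8]2`

Two bonds have to break, C6-C8 and C11-C7, in the reaction `N#C[C:2]1=[C:5](C#N)[C@@:6]2(c3ccoc3)[CH:1]=[CH:3][C@@H:11]1[CH2:7][CH2:8]2>>N#C[c:2]1[c:5](C#N)[c:6](-c2ccoc2)[cH:1][cH:3][cH:11]1.[CH2:7]=[CH2:8]`. The step drawn here, read from left to right, is a retro-Diels-Alder loss of an alkene from a bicyclooctadiene to an arene.

The reactant is a bicyclic compound with two bridgehead carbons, C6 and C11, joined by three bridges of two carbons each. One bridge is C5 and C2, linked by a double bond, and each of these carbons carries a cyano group. The second bridge is C1 and C3, also linked by a double bond, and each of these carbons carries one hydrogen. The third bridge is C7 and C8, two methylene carbons linked by a single bond, with C8 attached to C6 and C7 attached to C11. Bridgehead C6 carries a furyl group, attached through a ring carbon that has no bond to the oxygen. Bridgehead C11 carries one hydrogen.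

The product side has two separate molecules. One is ethene, made of C7 and C8: once both links to the bridgeheads are gone, C7-C8 rises to a double bond. The other is a benzene ring built from C6, C5, C2, C11, C3 and C1, in that sequence around the ring. In it, C6-C5, C6-C1, C2-C11 and C11-C3, drawn single in the reactant, gain double-bond character, while C5-C2 and C3-C1, drawn double in the reactant, become bonds of the benzene ring. C6 lies next to C5, so the furyl group and the two cyano groups occupy three neighbouring ring positions.

Both levels are run on one set of geometries, from B3LYP-D3(BJ)/def2-SVP; the energies are electronic, in the gas phase; reaction energies are differences between the separate, relaxed molecules of the two sides. At B3LYP/def2-SVP this step's reaction energy is -9.7 kcal/mol; at B3LYP-D3(BJ)/def2-SVP it is -1.2 kcal/mol, a shift of +8.5 kcal/mol. In this class, with 149 steps counted, the shift has its median at +8.0 kcal/mol; +7.2 kcal/mol to +9.4 kcal/mol holds eight of ten; this step, one of those counted, lies inside that span. As to a further step of the class, the reaction energy at B3LYP-D3(BJ)/def2-SVP is estimated as the one at B3LYP/def2-SVP plus 8.0 kcal/mol, with a margin of 1.4 kcal/mol (how far that span reaches from its median); the margin tells how well the one level can stand in for the other in this class, not how accurate either is. For this step the rule yields -9.7 kcal/mol plus 8.0 kcal/mol, that is -1.7 kcal/mol; at B3LYP-D3(BJ)/def2-SVP the calculation gives -1.2 kcal/mol, a gap of 0.5 kcal/mol, inside the margin. On the same geometries the more reliable ωB97M-V/def2-TZVP gives this step a reaction energy of +3.5 kcal/mol. Whether the step is uphill or downhill therefore depends on the level.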